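Look at the drawn molecule before any energy. It is a six-membered cyclic ester, `C[C@@H]1OC(=O)CC=C1c1ccc(Br)cc1`. With the labels in place it is `C[C@@H:8]1[O:5][C:4](=O)[CH2:1][CH:7]=[C:9]1c1ccc(Br)cc1`. C8 carries a methyl group and a hydrogen, and it is bonded to the ring oxygen O5. Its neighbour C9 carries the bromophenyl group and has a double bond to C7. C1 is a methylene group between C7 and the carbonyl carbon C4.

A synthetic chemist sees what can leave: C4 and O5, with the carbonyl oxygen, make up `O=[C:4]=[O:5]`. For that, C1-C4 breaks and C8-O5 breaks in the same step. O5-C4 rises to a double bond. C1-C7 rises to a double bond, C9-C8 rises to a double bond, and C7-C9 drops to a single bond. The four carbons C1, C7, C9 and C8 stay behind as a conjugated diene.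

Both paths change this same set of bonds. The fork lies in the geometry of the new alkene at C9-C8. One path is `C[C@@H:8]1[O:5][C:4](=O)[CH2:1][CH:7]=[C:9]1c1ccc(Br)cc1>>C/[CH:8]=[C:9](/c1ccc(Br)cc1)[CH:7]=[CH2:1].O=[C:4]=[O:5]`, the E-alkene path. The other is `C[C@H:8]1[O:5][C:4](=O)[CH2:1][CH:7]=[C:9]1c1ccc(Br)cc1>>C/[CH:8]=[C:9](\c1ccc(Br)cc1)[CH:7]=[CH2:1].O=[C:4]=[O:5]`, the Z-alkene path, and it starts from `C[C@H:8]1[O:5][C:4](=O)[CH2:1][CH:7]=[C:9]1c1ccc(Br)cc1`. The two starting esters are mirror images, with opposite arrangements at C8, but the hand drawn is arbitrary, and either enantiomer can take either path.

From the structures one would expect the two reactants to sit at equal energy, so the difference should lie in the transition state. The forecaster pictured the methyl on C8 in one of two positions there. The inward position would bring the methyl against the inner hydrogen on C1 and would lead to the E-alkene. The forecaster reasoned that the breaking ring would offer no easy relief from that contact. The outward position would put the methyl beside the aryl group on C9 and should lead to the Z-alkene. The forecaster judged that contact to be softer, and it reasoned that the aryl group could twist about its bond to C9. The forecaster expected that the Z-alkene path would have the lower barrier. The forecaster guessed a figure for the gap between the two barriers.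

Unless something else is named, an energy here is an electronic energy at ωB97M-V/def2-TZVP on geometries from B3LYP-D3(BJ)/def2-SVP in the gas phase, and a barrier is counted from the reactant at its lowest located minimum. The blind forecast that the Z-alkene path would have the lower barrier holds: the barrier in electronic energy above the reactant at its lowest located minimum at ωB97M-V/def2-TZVP//B3LYP-D3(BJ)/def2-SVP in the gas phase on the Z-alkene path, 42.5 kcal/mol, is lower than that on the E-alkene path, 50.6 kcal/mol. As for the size of the separation, the blind forecast of 2.0 kcal/mol for the gap by which the Z-alkene path would lie below the other, both barriers taken in electronic energy above the reactant at its lowest located minimum at ωB97M-V/def2-TZVP//B3LYP-D3(BJ)/def2-SVP in the gas phase, came out 6.1 kcal/mol too small.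

The barrier in electronic energy above the reactant at its lowest located minimum at ωB97M-V/def2-TZVP//B3LYP-D3(BJ)/def2-SVP in the gas phase of the E-alkene path lies 8.1 kcal/mol above that of the Z-alkene path, and the Z-alkene path is favoured over the E-alkene path, of the paths computed.

The products come next: a diene and carbon dioxide on each side. The reaction energy in electronic energy between the separate, relaxed molecules of the two sides at ωB97M-V/def2-TZVP//B3LYP-D3(BJ)/def2-SVP in the gas phase on the Z-alkene path, 3.6 kcal/mol, is lower than that on the E-alkene path, 5.0 kcal/mol.

Each path passes through one transition state on its way there. The transition state is central in both paths.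

Now the two breaking bonds at the saddle point: bond orders are Wiberg bond orders in the IAO basis, at B3LYP-D3(BJ)/def2-SVP. At the E-alkene transition state, C8-O5 is further along than C1-C4, and C8-O5 is further along than C1-C4 at the Z-alkene transition state. The two paths are about the same in the mean share of their change in bond order that the two breaking bonds have made, the share of its change in bond order that C1-C4 has made, the share of its change in bond order that C8-O5 has made and the synchronicity, all at the transition state.

Last, the method that supplied the geometries has barriers of its own: the barrier in electronic energy above the reactant at its lowest located minimum at B3LYP-D3(BJ)/def2-SVP in the gas phase on the E-alkene path, 44.7 kcal/mol, is higher than that on the Z-alkene path, 37.2 kcal/mol.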